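The fluoro member: `C[C:9](=O)[O:8]/[C:2](C)=[C:3](/F)[C:6](C(F)(F)F)=[O:5]>>C[C:9](=O)[O:5]/[C:6](C(F)(F)F)=[C:3](/F)[C:2](C)=[O:8]`

The bromo member: `C[C:9](=O)[O:8]/[C:2](C)=[C:3](/Br)[C:6](C(F)(F)F)=[O:5]>>C[C:9](=O)[O:5]/[C:6](C(F)(F)F)=[C:3](/Br)[C:2](C)=[O:8]`

As drawn, from left to right, either reaction is a 1,5-shift of an acyl group between the two oxygens of an enol ester of a 1,3-dicarbonyl compound.

The fluoro member and the bromo member start from the same chain of three carbons, C2, C3 and C6, with a methyl group on C2 and a trifluoromethyl group on C6. A double bond joins C2 and C3. C6 carries the ketone oxygen O5, and C2 carries the enol oxygen O8, which is bonded to C9, the carbonyl carbon of an acetyl group. In both reactions, O5-C9 forms and O8-C9 breaks, handing the acetyl group from O8 to O5. In the same step, C2-O8 and C6-C3 each rise to a double bond, while O5-C6 and C3-C2 each drop to a single bond. The one group that differs is the halogen on C3: fluorine in the fluoro member, bromine in the bromo member. C3 is joined to C2 and C6, and it lies two bonds from O5 and two bonds from O8; it has no part in the bond that forms or the bond that breaks. Each product is an isomer of its reactant: an enol ester with the acetyl group on O5, the trifluoromethyl group on C6, the halogen still on C3, and a ketone at C2, whose oxygen is O8.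

Every barrier below is computed at B3LYP-D3(BJ)/def2-SVP in the gas phase; a barrier means, for both members, the height above the reactant at its lowest located minimum; both kinds of energy rest on the geometries computed at B3LYP-D3(BJ)/def2-SVP, and the harmonic frequencies are computed there too; at 1.0 kcal/mol or less a gap counts as too close to call; the free energies are for 298.15 K, each molecule taken as an ideal gas at 1 atm. In electronic energy the barrier is 15.7 kcal/mol for the fluoro member and 13.4 kcal/mol for the bromo member; the bromo member's is the lower by 2.3 kcal/mol. In free energy, the fluoro member has a barrier of 15.8 kcal/mol and the bromo member one of 14.4 kcal/mol; the gap is 1.4 kcal/mol, and the lower barrier is the bromo member's. The change from electronic energy to free energy moves the fluoro member's barrier by +0.1 kcal/mol and the bromo member's by +1.0 kcal/mol; the bromo member's barrier less the fluoro member's makes a gap of -2.3 kcal/mol before the change and of -1.4 kcal/mol after, a move of 0.9 kcal/mol. Over 311 counted pairs, made of 235 reactions of this class, a barrier's move has a median size of 0.6 kcal/mol, a gap's move one of 0.4 kcal/mol, and eight of ten gaps move by no more than 0.7 kcal/mol; counted over the 175 pairs whose gap is called in electronic energy: the same order in free energy in 148, the other order in none, too close to call in 27; this pair is one of those counted. When a further pair of the class is taken up, what the gap is in electronic energy serves as the estimate in free energy, and eight of ten stay within 0.7 kcal/mol of that; a barrier by itself moves by 0.6 kcal/mol in the median, more than a gap (0.4 kcal/mol) but less than twice as far; none of these numbers says how accurate the harmonic treatment is. This pair's gap moves by 0.9 kcal/mol, beyond the allowance of 0.7 kcal/mol; the order of the two holds, with the bromo member the lower in electronic energy as in free energy.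

How often such an estimate holds was counted on some computed cases of the class; for further cases it may hold less often.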